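`C12=CC(O)=C(C(C)=O)C([C@]1(c1c(c(c(OC)[c:7]c1OC[CH:1]=[CH2:9])C(NCc1c(ccc3ccccc31)CCCC)=O)O2)C)=O`

How high is the barrier to joining C7 to C1 in this molecule? Begin with the drawing: `C12=CC(O)=C(C(C)=O)C([C@]1(c1c(c(c(OC)[c:7]c1OC[CH:1]=[CH2:9])C(NCc1c(ccc3ccccc31)CCCC)=O)O2)C)=O>>c12ccccc2c(c(cc1)CCCC)CNC(=O)c1c([c:7]2c(c3c1OC1=CC(O)=C(C(=O)[C@]13C)C(=O)C)OC[C@@H:1]2[CH2:9])OC`. What happens here is a closure of a five-membered ring by an aryl radical at an allyl group.

Now read the atoms. C7 is the ring carbon that carries neither a hydrogen nor a substituent, and you find it between two ring carbons: one bears the methoxy group, the other bears the oxygen of the allyl group. Beyond that oxygen you meet a methylene group, then C1, then C9, the terminal methylene carbon. Which bonds change? C1-C7 forms, and it is the one new bond. No drawn bond breaks. C9-C1 falls to a single bond, and in the product the unpaired electron sits on C9.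

That leaves you two questions about the transition state. How far apart are C1 and C7 there? And how far has C9-C1 stretched? The computed structure shows C1-C7 measuring 2.32 Å at the saddle, beside C9-C1 at 1.35 Å in the transition structure. For comparison, you read C9-C1 at 1.32 Å at the reactant end of the path. The new ring shows C1-C7 of length 1.52 Å in the path's last minimum and C9-C1 at 1.49 Å at the path's end.

What about the energy? One convention before the number: the scale is gas-phase free energy (298 K and 1 atm, low modes treated after Grimme), from the minimum on the reactant side. The origin of both geometries and energies is a neural network potential, OrbMol v2. How high, then, is the climb? The computation gives a 4.6 kcal/mol barrier. And where does the step finish? It comes out with a reaction energy of -30.1 kcal/mol from start to end of the path. The path began from a single initial conformer. The potential stands in for ωB97M-V with def2-TZVPD.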